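Here is the problem as we set it on the board. We take the rearrangement `N[O:8][CH2:1][C@H:5](N)[OH:3]>>N[O:8][C@H:5](N)[CH2:1][OH:3]`, in which two oxygen substituents swap carbons. How high is the barrier, and what are the four carbon-oxygen distances, C5-O3, C1-O8, C5-O8 and C1-O3, at the transition state? On the convention of the answer: what follows is electronic energy at B3LYP-D3/TZVP in the gas phase wherever nothing else is named, with each barrier counted from the reactant as the data set optimised it on its own. The RGD1 data set reports no path followed from this saddle point at a DFT level; it assigned the saddle point to this reaction with a trained classifier; the energies, at B3LYP-D3/TZVP, are the set's own, and the bond orders and charges are ours, at B3LYP-D3(BJ)/def2-SVP on the set's geometries. The data set lists this step in the opposite direction: the side told here as the reactant is the one that it lists as the product, and the barrier told here is counted from the data set's own energies of the saddle point and of that side.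

Let us read the structures. In the reactant `N[O:8][CH2:1][C@H:5](N)[OH:3]` the methylene carbon C1 carries the aminooxy oxygen O8, and its neighbour C5 carries an amino group and the hydroxyl oxygen O3. In the product `N[O:8][C@H:5](N)[CH2:1][OH:3]` the two oxygens have changed places: O8 sits on C5 and O3 sits on C1. The carbon-carbon bond between C1 and C5 is there in both pictures. Four bonds must change. C5-O3 breaks and C1-O8 breaks. C5-O8 forms and C1-O3 forms. The reacting atoms C1, C5, O3 and O8 make a ring of four atoms at the saddle point.

What would one say without a computer? The forecaster reasoned that a four-centre exchange of this kind should be costly, and it thought that each oxygen would overlap poorly with the carbon orbitals in such a ring. It reasoned that neither carbon would build up a full positive charge that a neighbour could stabilise. The forecaster thought that the amino nitrogen on C5 might help somewhat as C5-O3 loosens, and it judged that this help would be only partial. The forecaster argued that both sides carry the same functional groups on swapped carbons, so it expected no driving force to ease the climb. On the geometry, the forecaster pictured long partial carbon-oxygen bonds. It reasoned that O8 should be the weaker base of the two oxygens, so it expected the breaking bond at C1 to be a little longer than the forming one at the same carbon.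

Now we ask the energies. For the balance of the two sides the calculation gives a -0.7 kcal/mol reaction energy in electronic energy at B3LYP-D3/TZVP in the gas phase (between the molecules of the two sides, each as the data set optimised it on its own). For the climb itself the calculation gives a 60.8 kcal/mol barrier in electronic energy at B3LYP-D3/TZVP in the gas phase (above the reactant as the data set optimised it on its own). For the way back it gives a reverse barrier of 61.6 kcal/mol in electronic energy at B3LYP-D3/TZVP in the gas phase (above the product as the data set optimised it on its own). On the height of the barrier: the blind forecast of 52.0 kcal/mol for the barrier in electronic energy at B3LYP-D3/TZVP in the gas phase (above the reactant as the data set optimised it on its own) was 8.8 kcal/mol too low.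

Next we turn to the geometry of the four-membered ring. The calculation finds lengths of 2.10 Å for C5-O3 and 1.97 Å for C1-O8 and 2.36 Å for C5-O8 and 1.86 Å for C1-O3 at the transition state. At the methylene carbon we have two verdicts to write down. On the bond to the aminooxy oxygen: the forecast of 2.06 Å for C1-O8 was 0.09 Å too long, which counts as a hit. On the bond to the hydroxyl oxygen: the forecast of 1.98 Å for C1-O3 was 0.12 Å too long, which counts as a hit.

How far has each bond changed in this one picture? For that we need bond orders, and a word on what they are: the bond orders are of Wiberg's kind, in the IAO basis and the charges are IAO charges, at B3LYP-D3(BJ)/def2-SVP on the data set's geometries. On the two bonds at C5: C5-O3 has made 77% of its change in bond order at the transition state, and C5-O8 has made 11% of its change in bond order. On the two bonds at C1: C1-O8 has made 63% of its change in bond order, and C1-O3 has made 46% of its change in bond order. Comparing the two bonds of O8 with its two carbons, at the transition state, C1-O8 is further along than C5-O8. For the two new bonds, the bond order of C5-O8 at the transition state, 0.12, is smaller than that of C1-O3, 0.47. Over all four, the four forming and breaking bonds have made 49% of their change in bond order on average at the transition state, and this is a central transition state.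

Where does the charge sit in the ring? On the two oxygens the calculation puts -0.68 e on O3 at the transition state and -0.54 e on O8. On the two carbons it puts 0.17 e on C5 and -0.04 e on C1.

Answer: a barrier of 60.8 kcal/mol in electronic energy at B3LYP-D3/TZVP in the gas phase (above the reactant as the data set optimised it on its own); C5-O3 at 2.10 Å and C1-O8 at 1.97 Å and C5-O8 at 2.36 Å and C1-O3 at 1.86 Å at the transition state.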